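`C/[N:1]=[C:8](\C)[O:5][c:6]1ccccc1>>C[N:1]([C:8](C)=[O:5])[c:6]1ccccc1`

`C/[N:1]=[C:8](\C)[O:5][c:6]1ccc(C=O)cc1>>C[N:1]([C:8](C)=[O:5])[c:6]1ccc(C=O)cc1`

The pair shown is made of two reactions of a single class: each time, from left to right as drawn, a Chapman rearrangement.

Single change between the two structures: the ring carbon opposite C6 carries a hydrogen in the hydrogen member and a formyl group in the formyl member. Left-hand side, both members: one open-chain molecule with its six-membered aromatic ring attached through C6 to O5. O5 is attached to C8, and C8 is double-bonded to N1. C8 also carries a methyl group, and N1 carries one too. Right-hand side, both members: again one molecule, now with the ring attached through C6 to N1. N1 is bonded to three carbons: C6, C8 and its methyl carbon. O5 is bonded to C8 alone, as a carbonyl oxygen. Bonds, told once for both: C6-N1 is new on the right-hand side, and C6-O5 is gone. C8-N1 is double on the left-hand side and single on the right-hand side; O5-C8 is single on the left-hand side and double on the right-hand side. Position of the changed group: on both sides, the formyl group stands on the ring carbon three ring bonds from C6. That carbon is neither one of the atoms whose bonds change nor a neighbour of one.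

Either member's reaction energy is a difference between the reactant and the product, each at its lowest located minimum: right-hand side less left-hand side; reactants and products keep the structures optimised at B3LYP-D3(BJ)/def2-SVP, at whichever level their energy is computed; lower means further towards the negative; at 1.0 kcal/mol or less apart, two reaction energies are too close to call; only the level changes; the reaction energies stay electronic and in the gas phase.

At M06-2X/def2-TZVP, -19.0 kcal/mol is computed as the reaction energy of the hydrogen member, -18.1 kcal/mol as that of the formyl member; the two differ by 0.9 kcal/mol: too close to call.

Taken at ωB97M-V/def2-TZVP, the reaction energy is -20.1 kcal/mol in the hydrogen member's case and -18.8 kcal/mol in the formyl member's; the two differ by 1.3 kcal/mol, with the hydrogen member the lower.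

Run the formyl member's reaction forwards and the hydrogen member's backwards, on paper: the energy of that exchange is the formyl member's reaction energy less the hydrogen member's.

On going from M06-2X/def2-TZVP to ωB97M-V/def2-TZVP the reaction energy of the hydrogen member shifts by -1.1 kcal/mol, the one of the formyl member by -0.7 kcal/mol; the difference reads +0.9 kcal/mol at M06-2X/def2-TZVP and +1.3 kcal/mol at ωB97M-V/def2-TZVP and so changes by 0.4 kcal/mol.

In this class, where 178 pairs of 132 reactions are counted, by size, reaction energies shift by 1.2 kcal/mol in the median and differences change by 0.1 kcal/mol; eight in ten differences change by no more than 0.4 kcal/mol; a lower member can be named at M06-2X/def2-TZVP in 67 pairs: at ωB97M-V/def2-TZVP the same member is lower in 57, the other in none, and the call is too close in 10; the pairs counted for the class include this pair.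

In the case of one more pair from this class, the difference at M06-2X/def2-TZVP serves as the estimate at ωB97M-V/def2-TZVP, to within 0.4 kcal/mol eight times out of ten; in 57 of the 67 ranked pairs the lower member stays the same; for a single reaction energy the median shift is 1.2 kcal/mol: at least twice a difference's 0.1 kcal/mol; the counts compare one setting with the other and give no verdict on either level.

Carried over unchanged, this pair's difference would be off by 0.4 kcal/mol, within the 0.4 kcal/mol allowed; no ranking can be given at M06-2X/def2-TZVP; at ωB97M-V/def2-TZVP the hydrogen member is the lower.

How often such an estimate holds was counted on some computed cases of the class; for further cases it may hold less often.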